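`c1ccc([N-:2][N+:8]#[CH:6])cc1.c1coc([CH:1]=[O:9])n1`

The ring of atoms in which the bonds change has five members at the saddle point of this step, C6, N8, N2, C1 and O9: `c1ccc([N-:2][N+:8]#[CH:6])cc1.c1coc([CH:1]=[O:9])n1>>c1ccc([N:2]2[N:8]=[CH:6][O:9][C@@H:1]2c2ncco2)cc1`. I read the drawing as I would any scheme on my desk. In `[CH:6]#[N+:8][N-:2]c1ccccc1` a phenyl ring is attached to N2, which carries the formal negative charge. N2 is joined to N8, which carries the formal positive charge, and N8 is triple-bonded to C6. `[O:9]=[CH:1]c1ncco1` is an aldehyde, with C1 doubly bonded to O9 and attached to a five-membered ring holding one oxygen and one nitrogen. Two bonds form: C6-O9 and N2-C1. O9-C1 drops to a single bond, and C6-N8 is drawn triple on the left and double on the right. The product `[CH:6]1=[N:8][N:2](c2ccccc2)[C@@H:1](c2ncco2)[O:9]1` is a five-membered ring of C1, N2, N8, C6 and O9, with the phenyl ring on N2 and the other ring on C1. The step drawn here, read from left to right, is a 1,3-dipolar cycloaddition of a nitrile imine to a carbonyl group.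

The saddle point and the minima on both sides were optimised at B3LYP-D3(BJ)/def2-SVP, and every other level here is a single point on those structures. How high is the barrier on these structures? Where does the count start? And what number does each other level give? The level is B3LYP-D3(BJ)/def2-SVP in the gas phase and the energies are given in electronic energy, unless something else is named; a barrier is counted from the separated molecules.

I start with a barrier in electronic energy above the separated molecules at B3LYP-D3(BJ)/def2-SVP in the gas phase that comes to 0.2 kcal/mol. Two molecules can also meet in a complex on the way to the saddle point, and that gives a second place to start counting. From there the calculation has a barrier in electronic energy above the complex of the two partners at B3LYP-D3(BJ)/def2-SVP in the gas phase that comes to 8.9 kcal/mol. Counted from the complex of the two partners the barrier in electronic energy at B3LYP-D3(BJ)/def2-SVP in the gas phase is 8.7 kcal/mol higher than counted from the separated molecules. One caution: in a basis of this size each partner borrows the other's basis functions once the two are close, which lowers the complex and the transition state by a few kcal/mol against the separated molecules (basis-set superposition). For the whole step, left to right, the same structures give a -50.1 kcal/mol reaction energy in electronic energy between the separate, relaxed molecules of the two sides at B3LYP-D3(BJ)/def2-SVP in the gas phase.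

Now I keep the functional and the basis set and leave the dispersion term out. This single point brings a barrier in electronic energy above the separated molecules at B3LYP/def2-SVP//B3LYP-D3(BJ)/def2-SVP in the gas phase that comes to 9.7 kcal/mol. For the whole step it brings a -43.5 kcal/mol reaction energy in electronic energy between the separate, relaxed molecules of the two sides at B3LYP/def2-SVP//B3LYP-D3(BJ)/def2-SVP in the gas phase. At B3LYP-D3(BJ)/def2-SVP, in electronic energy, the D3(BJ) dispersion term lowers the barrier, counted from the separated molecules, by 9.6 kcal/mol.

The remaining level changes both the functional and the basis set. On the same structures the calculation arrives at a barrier in electronic energy above the separated molecules at ωB97X-D/6-311+G(d,p)//B3LYP-D3(BJ)/def2-SVP in the gas phase that comes to 3.6 kcal/mol. The whole step then comes to a -54.0 kcal/mol reaction energy in electronic energy between the separate, relaxed molecules of the two sides at ωB97X-D/6-311+G(d,p)//B3LYP-D3(BJ)/def2-SVP in the gas phase. Set against B3LYP-D3(BJ)/def2-SVP, ωB97X-D/6-311+G(d,p)//B3LYP-D3(BJ)/def2-SVP raises the barrier, counted from the separated molecules, by 3.4 kcal/mol, both in electronic energy in the gas phase.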